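Question: for the step `C[CH2:2][C:9]Cl>>C/[CH:2]=[CH:9]\Cl`, which bonds change at which atoms, and how high is the barrier?

The bond H2-C9 has to form, H2-C2 has to break, and C2-C9 rises to a double bond. One hydrogen atom therefore passes between two neighbouring carbons, and those two carbons end up doubly bonded. Start with the reactant as drawn. C9 has two bonds, one to the chlorine atom and one to C2, and it bears no hydrogen: it is a carbene carbon. C2 has four bonds: to the methyl group, to C9, to H2 and to one further hydrogen. Neither carbon bears a formal charge as drawn, and the product bears none either.

Now count at each carbon. In the product, C9 holds the chlorine atom, the former H2 and C2, and with the double bond counted twice that makes four bonds. C2 has four bonds on that side as well: the methyl group, the remaining hydrogen and the double bond to C9. C9 thus takes up two bonds in this step, while C2 trades its bond to H2 for the second bond to C9. The chlorine atom stays on C9 and the methyl group stays on C2, and those two bonds keep their place. One reactant gives one product, so no second molecule takes part. As drawn, the product has the methyl group and the chlorine atom on the same side of the double bond, and H2 on the carbon that bears chlorine.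

What remains is the height of the barrier to this hydrogen shift. Energies are electronic, at B3LYP-D3(BJ)/def2-SVP; the barrier is counted from the minimum at the reactant end of the path; each number in a solvent rests on single points at the gas-phase geometries and is set against the gas phase; 0.5 kcal/mol or less counts as about the same. In the calculation, the shift of H2 from C2 to C9 has a barrier of 8.4 kcal/mol in the gas phase. With the conductor-like model, acetonitrile lowers the barrier by 2.0 kcal/mol; toluene lowers it by 1.0 kcal/mol. With SMD, acetonitrile lowers the barrier by 2.7 kcal/mol; toluene lowers it by 1.4 kcal/mol. Between the conductor-like model and SMD the barrier differs most for acetonitrile: by 0.7 kcal/mol, SMD's being the lower. The charges are IAO charges. The named atoms are C2, the carbon that bears the methyl group, C9, the carbon that bears the chlorine atom, and H2, the hydrogen that passes between them; at these atoms H2-C9 forms, H2-C2 breaks and C2-C9 rises to a double bond. Signs aside, the named atoms bear about as much charge at the transition state as at the reactant end of the path. In every 100 steps computed alike whose named atoms bear about as much charge, signs aside, at the transition state, acetonitrile in the conductor-like model lowers the barrier in 46, raises it in 18 and leaves it about the same in 36: this step belongs to the 46 with the lower barrier; in SMD acetonitrile lowers this step's barrier.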